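Groups sit on or next to the reacting atoms of the step drawn as `C/[C:6](O[CH:8]=[O:7])=[CH:1]\N>>C[C@@:6]12O[C@@H:8]1[O:7][C@H:1]2N`. The bonds that change in this step: a carbon-carbon bond forms, a carbon-oxygen bond forms, a carbon-carbon double bond becomes a single bond and a carbon-oxygen double bond becomes a single bond; the members of its class, steps that start from one molecule, drawn from a public data set and recomputed here, share this pattern. In the steps of one class the same bonds change and the same ones share an atom; the members have at most 9 non-hydrogen atoms.

What is the starting molecule? The reactant `C/[C:6](=[CH:1]\N)O[CH:8]=[O:7]` is an open chain with two double bonds, C6-C1 and C8-O7, and no ring.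

Which groups do the alkene carbons bear? C6 bears a methyl group and the ester oxygen of a formate group; C1 bears an amino group and one hydrogen.

And the formate group? Its carbon C8 stands on the ester oxygen, bears one hydrogen and carries O7 as its carbonyl oxygen. C6 and C8 are linked through that ester oxygen, and O7 has no bond to C1.

Which bonds change? C6-C8 forms and C1-O7 forms. C6-C1 drops to a single bond, and C8-O7 drops to a single bond.

What is new in the product? The product `C[C@@:6]12O[C@@H:8]1[O:7][C@H:1]2N` holds two rings sharing the new C6-C8 bond: a three-membered ring of C6, C8 and the ester oxygen, and a four-membered ring of C6, C8, O7 and C1. C1 now bears O7 beside its nitrogen, and C8 bears two oxygens.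

One level throughout, B3LYP-D3(BJ)/def2-SVP, gas phase, geometries and harmonic frequencies included; in this class one molecule passes through the saddle point; each barrier is taken from the minimum at the reactant end of the path. The energy that vibrations keep at absolute zero, the zero-point energy, differs between starting point and saddle point: that difference is added to the electronic barrier. The electronic barrier of this step, 60.1 kcal/mol, becomes 58.6 kcal/mol with zero-point energy: the correction amounts to -1.5 kcal/mol. In the 107 steps counted for this class the median correction is -1.6 kcal/mol, four in five from -2.5 kcal/mol to -1.0 kcal/mol; this step's correction lies inside that range. Taking 1.6 kcal/mol off the electronic barrier of each of these steps gave the one with zero-point energy to within 0.9 kcal/mol in at least four cases in five: the margin to keep. Here: 60.1 kcal/mol less 1.6 kcal/mol leaves 58.5 kcal/mol, against 58.6 kcal/mol computed: 0.1 kcal/mol apart, inside the margin.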